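What happens when this peracid meets this alkene, and which bonds change when?

Let us take it patiently, starting with the drawing. In `COC(=O)O[CH:4]=[CH2:6]` the double bond joins C4 to C6; C4 carries the oxygen of a methyl carbonate group, and C6 is a plain methylene end. In `CC(C)[C:9](=[O:5])[O:10][OH:7]` the carbon C9 carries an isopropyl group, the carbonyl oxygen O5 and the peroxide oxygen O10. O10 is joined to O7, and O7 carries H7.

The whole step is drawn as `COC(=O)O[CH:4]=[CH2:6].CC(C)[C:9](=[O:5])[O:10][OH:7]>>COC(=O)O[C@H:4]1[CH2:6][O:7]1.CC(C)[C:9]([OH:5])=[O:10]`.

The step drawn here, read from left to right, is an epoxidation of an alkene by a peracid (the Prilezhaev reaction).

Compare the two sides of the arrow. C6-O7 and C4-O7 form and close a ring on the former double bond. H7-O5 forms as well, while O7-H7 and O7-O10 break. On the acid side, C9-O5 drops to a single bond and O10-C9 rises to a double bond.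

From these structures the forecaster reasoned that the oxygen on C4 would donate some electron density into the double bond. The attached carbonyl should withdraw much of that donation. The alkene should therefore be only slightly activated, so the barrier should lie a little below that of a plain terminal alkene. The transition state should be central, with O7-O10 only partly stretched and the new carbon-oxygen bonds still long. The forecaster reasoned that H7 should stay on O7 through the saddle point and move to O5 only on the descent. That should let C4-O7 form before O7-H7 breaks. The forecaster pictured a later second phase of proton shift behind the oxygen transfer, so the path should run in two stages.

Now for the calculation, walking along the path. Unless something else is named, barriers are counted from the complex of the two partners and given in electronic energy, in the gas phase, at B3LYP-D3(BJ)/def2-SVP. By bond order is meant the Wiberg bond order in the IAO basis, by charge the IAO charge.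

Watch O7 and the atoms around it, C4, C6, H7 and O10: 27% into the stretch of the path in which the bonds change, the electronic energy at B3LYP-D3(BJ)/def2-SVP in the gas phase stands at 22.8 kcal/mol above the complex of the two partners; C6-O7 is 2.12 Å long (bond order 0.24), C4-O7 is 2.24 Å long (0.16), H7-O5 is 1.63 Å long (0.14), O7-H7 is 1.01 Å long (0.72), O7-O10 is 1.74 Å long (0.65).

Where does the transition state lie? 39% of the stretch of the path in which the bonds change lies before the transition state.

And how far along are the changing bonds at that point? The blind forecast that the transition state would be central does not hold: at the transition state the several forming and breaking bonds stand, on average, at 29% of their change in bond order; under 40% counts as early and over 60% as late, so it is early; the per cent of the stretch measures something else, the place on the way.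

The saddle point carries a 32.4 kcal/mol barrier at ωB97M-V/def2-TZVP//B3LYP-D3(BJ)/def2-SVP in the gas phase, in electronic energy, above the complex of the two partners. Beside it stands a 24.3 kcal/mol barrier at B3LYP-D3(BJ)/def2-SVP in the gas phase, in electronic energy, above the complex of the two partners. The blind forecast of 17.0 kcal/mol for the barrier in electronic energy above the complex of the two partners at B3LYP-D3(BJ)/def2-SVP in the gas phase came out 7.3 kcal/mol too low.

Do the bonds change together or one after the other? Along the path O7-H7 lags behind O7-O10. For the two bonds of the proton, along the path H7-O5 and O7-H7 change together. The blind forecast that C4-O7 would change before O7-H7 along the path stays open: the calculation does not settle it.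

As for the shape of the path, the forecast that the path would run in two stages does not hold: the path runs in one stage.

Now turn to H7, O5 and O10 once more: 98% into the stretch of the path in which the bonds change, the electronic energy at B3LYP-D3(BJ)/def2-SVP in the gas phase stands at 25.2 kcal/mol below the complex of the two partners; C6-O7 is 1.44 Å long (bond order 0.94), C4-O7 is 1.63 Å long (0.80), H7-O5 is 1.00 Å long (0.72), O7-H7 is 1.63 Å long (0.14), O7-O10 is 2.36 Å long (0.02).

The path goes on beyond the point at 98% of that stretch: the energy there is still 26.5 kcal/mol above the minimum at the product end of the path. The calculation gives a reaction energy of -51.7 kcal/mol at B3LYP-D3(BJ)/def2-SVP in the gas phase, in electronic energy, between the minima at the two ends of the path.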